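How far along its path does the saddle point of this step lie, how does that go with the reaction energy, and where does it stand among the steps of its class?

The path starts at the reactant end, where no bond has yet begun to change. The step as drawn is `COC(=O)O[CH:3]=[CH2:7].C[C:9](=[O:4])[O:5][OH:1]>>COC(=O)O[C@H:3]1[CH2:7][O:1]1.C[C:9]([OH:4])=[O:5]`. As drawn, from left to right, this step is an epoxidation of an alkene by a peracid (the Prilezhaev reaction).

At that end the alkene is vinyl methyl carbonate, `[CH2:7]=[CH:3]OC(=O)OC`, and the peracid is peracetic acid, `C[C:9](=[O:4])[O:5][OH:1]`. The alkene carbons are C3 and C7, joined by a double bond. C3 carries one hydrogen and the oxygen of the carbonate group, and a methoxy group sits at the far side of that group's carbonyl carbon. C7 is a methylene end, with two hydrogens and no other group on it. In the peracid, C9 bears a methyl group and two oxygens: O4 by a double bond and O5 by a single bond. O5 is joined to O1, and O1 carries H1.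

Three bonds form in this step. C7-O1 and C3-O1 join O1 to both alkene carbons, and H1-O4 places the hydrogen on the carbonyl oxygen of the peracid. Two bonds break: O1-H1, which takes that hydrogen off O1, and O1-O5, the peroxide link. C7-C3 drops to a single bond. C9-O4 drops to a single bond, and O5-C9 rises to a double bond. The two oxygens on C9 thus trade roles: O4 becomes the hydroxyl oxygen and O5 the carbonyl oxygen. No bond inside the carbonate group is among those that change.

The alkene ends up as `COC(=O)O[C@H:3]1[CH2:7][O:1]1`, whose three-membered ring holds C3, C7 and O1. The carbonate group stays on C3, and C7 remains a methylene, now bound to O1. The peracid leaves as acetic acid, `C[C:9](=[O:5])[OH:4]`, with its methyl group still on C9.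

At B3LYP-D3(BJ)/def2-SVP in the gas phase: electronic energies, counted from the complex of the two partners; a bond's progress is the share made of its change in Wiberg bond order between the path's two ends. 22.2 kcal/mol is the barrier, -49.7 kcal/mol the reaction energy. The saddle point in numbers: C7-O1 1.99 Å (bond order 0.37), C3-O1 2.17 Å (bond order 0.23), H1-O4 1.62 Å (bond order 0.15), O1-H1 1.01 Å (bond order 0.71) and O1-O5 1.86 Å (bond order 0.50). There the several forming and breaking bonds have come 27% of their way on the mean; in its class, 120 steps computed alike, the median is 28% and eight of ten lie between 23% and 32%: this step lies inside that span. Up to a reaction energy of -52.6 kcal/mol, their median, these steps make up the more downhill half, with saddle points at a median of 27%; the other half at 29%: in this class the bonds have come less far at the saddle points of the more downhill steps; this step is of the less downhill half. Taken class by class, 87 classes computed alike: the classes' saddle points lie at a median of 27% in the third with the most downhill median reaction energies (-107.9 kcal/mol to -31.5 kcal/mol), 39% in the middle third, 51% in the third at the uphill end (-9.5 kcal/mol to +39.7 kcal/mol); this step's class, at -52.6 kcal/mol, belongs to the first third; for related steps textbooks know this direction, the more downhill the earlier the saddle point, as the Hammond postulate. Eight of ten or more of the steps of this step's class keep within 5 points of its median; allow for as much on a next step of the class; less far the more downhill that next step is.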